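The groups on and next to the reacting atoms can be read from the reaction as drawn, `C/[N+:2]([CH2-:1])=[CH:7]/C#N.C[C:3]#[C:9]C=O>>C[N:2]1[CH2:1][C:3](C)=[C:9](C=O)[C@@H:7]1C#N`. The step drawn here, read from left to right, is a 1,3-dipolar cycloaddition of an azomethine ylide to an alkyne. The ylide presents a chain of three atoms, C1, N2 and C7. At one end, C1 is a methylene carbon with two hydrogens and a formal negative charge. N2, in the middle, carries the formal positive charge and a methyl group, which stands outside the chain. At the other end, C7 is joined to N2 by a drawn double bond and bears one hydrogen and a cyano group. The two ends of the ylide thus differ in what they carry: hydrogens alone on C1, a cyano group on C7. The alkyne has two different ends as well. Its triple bond, C9-C3, links C3, which bears a methyl group, to C9, which bears a formyl group, and neither of these carbons has a hydrogen. Two bonds form in this step. C7-C9 joins the cyano-bearing end of the ylide to the formyl-bearing alkyne carbon, and C1-C3 joins the methylene end to the methyl-bearing alkyne carbon. The product contains a five-membered ring of N2, C1, C3, C9 and C7, and it carries no formal charges. In this ring, C9-C3 is a double bond, N2 has three single bonds, and C7 bears four different substituents and is drawn with one defined configuration.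

Barriers from the complex of the two partners, in electronic energy, in the gas phase, on geometries optimised at B3LYP-D3(BJ)/def2-SVP. A complex of the two molecules lies 8.5 kcal/mol below them at M06-2X/def2-TZVP, and the saddle point 0.2 kcal/mol below them: counted from the separated molecules the barrier would be negative, so the barriers here count from the complex. Between M06-2X/def2-TZVP and ωB97M-V/def2-TZVP this step's barrier moves by +0.5 kcal/mol: from 8.3 kcal/mol to 8.8 kcal/mol. Over 137 steps of the class, computed alike, that change has a median of -0.5 kcal/mol; its middle eight tenths run from -0.9 kcal/mol to -0.2 kcal/mol: this step lies over the upper end of that span. For a next step of this class computed alike: add the class's median to the barrier at M06-2X/def2-TZVP and allow for 0.4 kcal/mol: in eight of ten or more of these steps the sum lay that near the barrier at ωB97M-V/def2-TZVP. On this step itself 8.3 kcal/mol with the median added gives 7.8 kcal/mol, 1.0 kcal/mol from the 8.8 kcal/mol at ωB97M-V/def2-TZVP: outside that allowance; with nothing added the two barriers lie 0.5 kcal/mol apart; this step is itself among the 137 steps counted.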